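What sits on or next to the reacting atoms can be read from the reaction as drawn: `O=c1o[cH:7][cH:3][c:1](-c2ccccc2)[cH:6]1.FC(F)(F)[C:2]#[CH:5]>>O=C1O[C@@H:7]2[CH:3]=[C:1](c3ccccc3)[C@H:6]1[C:2](C(F)(F)F)=[CH:5]2`. The step drawn here, read from left to right, is a Diels-Alder reaction of a 2-pyrone with an alkyne. The pyrone `O=c1[cH:6][c:1](-c2ccccc2)[cH:3][cH:7]o1` is a six-membered ring of five carbons and one oxygen, and its carbonyl carbon stands between the ring oxygen and C6. C6 carries one hydrogen and is bonded to that carbonyl carbon. C7 carries one hydrogen and is bonded to the ring oxygen. Between C6 and C7 lie C1, which carries the phenyl group, and C3, which carries one hydrogen. Written with localised bonds, the ring has C6-C1 and C3-C7 as double bonds, with the single bond C1-C3 between them. The alkyne `[CH:5]#[C:2]C(F)(F)F` has a triple bond, C2-C5, at the end of the molecule: C2 carries the trifluoromethyl group and C5 carries one hydrogen.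

Two bonds form. The new bond C6-C2 joins the ring carbon next to the carbonyl carbon to the alkyne carbon with the trifluoromethyl group. The new bond C7-C5 joins the ring carbon next to the ring oxygen to the alkyne carbon with the hydrogen. In the same step, C6-C1 drops to a single bond, C3-C7 drops to a single bond, and C1-C3 rises to a double bond. C2-C5, a triple bond in the alkyne, is a double bond in the product. New in the product `O=C1O[C@@H:7]2[CH:3]=[C:1](c3ccccc3)[C@H:6]1[C:2](C(F)(F)F)=[CH:5]2` is a ring of six carbons, bridged across C6 and C7 by the ring oxygen and the carbonyl carbon. C6 and C7 are now saturated, and each bears one hydrogen. C1 bears the phenyl group on the double bond to C3, and C2 bears the trifluoromethyl group on the double bond to C5.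

In this class two molecules meet at the saddle point; level, geometries and harmonic frequencies: B3LYP-D3(BJ)/def2-SVP; ideal gases, 298.15 K, 1 atm each; barriers count from the separated molecules. Added here are the changes in zero-point energy and thermal enthalpy and the entropy term, which is minus the temperature times the change in entropy. 15.1 kcal/mol in electronic energy, 28.0 kcal/mol in free energy: a correction of +12.9 kcal/mol. The entropy term alone comes to +12.6 kcal/mol: at the saddle point two molecules move as one unit, and free motion has turned into vibration. 157 reactions counted for the class: a median correction of +13.5 kcal/mol, four in five between +12.4 kcal/mol and +14.8 kcal/mol; here it lies inside that range. For a further reaction of the class: its electronic barrier plus 13.5 kcal/mol, margin 1.3 kcal/mol: enough in at least four of five counted reactions. This reaction's own sum, 28.6 kcal/mol, misses the computed 28.0 kcal/mol by 0.6 kcal/mol: inside the margin.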